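Before any energy, the structures: `[N-:9]=[N+:7]=[CH:4][CH2:1][NH2:8]>>[N:9](=[N:7]/[CH:4]=[CH2:1])/[NH2:8]`. On the left, C4 carries the diazo group through N7, and the neighbouring carbon, C1, is a methylene carbon bearing the amino group, whose nitrogen is N8. On the right, the amino group sits on N9, the terminal nitrogen of that diazo group, and C1 is the methylene end of a double bond to C4. So the amino nitrogen has to leave one atom and arrive at another. N8-N9 forms, N8-C1 breaks, C4-C1 rises to a double bond, and C4-N7 drops to a single bond.

What has to be known next is how the geometries were found. The saddle point and the minima on both sides were optimised at B3LYP-D3(BJ)/def2-SVP, and at the saddle point the reacting atoms form a ring of five atoms. Every other level here is a single point on those geometries. That leaves two open questions. How high is the barrier to this migration, and how much does the figure differ from level to level?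

What follows is electronic energy at B3LYP-D3(BJ)/def2-SVP in the gas phase wherever nothing else is named, with each barrier counted from the minimum at the reactant end of the path. The geometry's own level gives the step a 51.8 kcal/mol barrier in electronic energy above the minimum at the reactant end of the path at B3LYP-D3(BJ)/def2-SVP in the gas phase. The first single point returns a 55.9 kcal/mol barrier in electronic energy above the minimum at the reactant end of the path at M06-2X/def2-TZVP//B3LYP-D3(BJ)/def2-SVP in the gas phase. The second single point returns a 53.3 kcal/mol barrier in electronic energy above the minimum at the reactant end of the path at ωB97M-V/def2-TZVP//B3LYP-D3(BJ)/def2-SVP in the gas phase.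

A barrier leaves the two ends of the path still to be asked about. How far apart do the two minima lie? The geometry's own level assigns the step a reaction energy in electronic energy between the minima at the two ends of the path at B3LYP-D3(BJ)/def2-SVP in the gas phase that comes to 14.8 kcal/mol. The first single point yields a reaction energy in electronic energy between the minima at the two ends of the path at M06-2X/def2-TZVP//B3LYP-D3(BJ)/def2-SVP in the gas phase that comes to 16.3 kcal/mol. The second yields a reaction energy in electronic energy between the minima at the two ends of the path at ωB97M-V/def2-TZVP//B3LYP-D3(BJ)/def2-SVP in the gas phase that comes to 14.6 kcal/mol.

Back to the barrier: what separates each single point from the geometry's own level? Set against B3LYP-D3(BJ)/def2-SVP, M06-2X/def2-TZVP//B3LYP-D3(BJ)/def2-SVP raises the barrier, counted from the minimum at the reactant end of the path, by 4.1 kcal/mol, both in electronic energy in the gas phase. Set against B3LYP-D3(BJ)/def2-SVP, ωB97M-V/def2-TZVP//B3LYP-D3(BJ)/def2-SVP raises the barrier, counted from the minimum at the reactant end of the path, by 1.5 kcal/mol, both in electronic energy in the gas phase.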